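`CC[n:6]1[n:9][c:3](-c2ccco2)[o:2][c:4]1=O`

Let us start with what is on the board. The five-membered ring runs O2, C3, N9, N6, C4. An ethyl group sits on N6, a furan ring sits on C3, and C4 carries a carbonyl oxygen beside its ring bonds to O2 and N6. Here is the step as drawn: `CC[n:6]1[n:9][c:3](-c2ccco2)[o:2][c:4]1=O>>CC[N-:6][N+:9]#[C:3]c1ccco1.O=[C:4]=[O:2]`. As drawn, from left to right, this step is a loss of carbon dioxide from a 1,3,4-oxadiazol-2(3H)-one to a nitrile imine. Two bonds go: C3-O2 breaks and N6-C4 breaks. C4 leaves with both its oxygens, and N6, N9 and C3 remain as a chain with the furan ring on its end.

What would one expect from these structures alone? The forecaster reasoned that the ring would cost more to open than two ordinary single bonds. It reasoned that carbon dioxide and the new nitrogen-carbon triple bond would pay some of that back. The forecaster thought the furan ring and the ethyl group should ease both the barrier and the climb to the products. It judged that the dipole would remain far less stable than a closed ring, so the step should stay uphill in electronic energy. Such dipoles should need strong heating to form, and the barrier should lie above the products.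

Let us put numbers on it. Unless something else is named, barriers are counted from the reactant at its lowest located minimum and given in electronic energy, in the gas phase, at ωB97M-V/def2-TZVP//B3LYP-D3(BJ)/def2-SVP. For the saddle point the calculation finds a barrier that comes to 58.2 kcal/mol in electronic energy above the reactant at its lowest located minimum at ωB97M-V/def2-TZVP//B3LYP-D3(BJ)/def2-SVP in the gas phase. The blind forecast of 42.0 kcal/mol for the barrier in electronic energy above the reactant at its lowest located minimum at ωB97M-V/def2-TZVP//B3LYP-D3(BJ)/def2-SVP in the gas phase was 16.2 kcal/mol too low.

Now we walk through the kinds of energy. Zero-point energy is the energy of vibration that a molecule keeps even at absolute zero. With that term in place we have a barrier that comes to 55.1 kcal/mol in electronic energy with zero-point energy above the reactant at its lowest located minimum at ωB97M-V/def2-TZVP//B3LYP-D3(BJ)/def2-SVP in the gas phase. Enthalpy is the next entry on the board, as a barrier that comes to 55.8 kcal/mol in enthalpy above the reactant at its lowest located minimum at ωB97M-V/def2-TZVP//B3LYP-D3(BJ)/def2-SVP in the gas phase. Free energy follows, and we write down a barrier that comes to 53.4 kcal/mol in free energy (harmonic, 1 atm) above the reactant at its lowest located minimum at ωB97M-V/def2-TZVP//B3LYP-D3(BJ)/def2-SVP in the gas phase. Going from electronic energy to free energy (harmonic, 1 atm) at B3LYP-D3(BJ)/def2-SVP in the gas phase lowers the barrier, counted from the reactant at its lowest located minimum, by 4.8 kcal/mol. Treating the low modes separately, we have a barrier that comes to 54.2 kcal/mol in free energy (low modes after Grimme, 1 atm) above the reactant at its lowest located minimum at ωB97M-V/def2-TZVP//B3LYP-D3(BJ)/def2-SVP in the gas phase. Now the standard state: the harmonic treatment yields a barrier that comes to 53.4 kcal/mol in free energy (harmonic, 1 M) above the reactant at its lowest located minimum at ωB97M-V/def2-TZVP//B3LYP-D3(BJ)/def2-SVP in the gas phase. The low-mode treatment there yields a barrier that comes to 54.2 kcal/mol in free energy (low modes after Grimme, 1 M) above the reactant at its lowest located minimum at ωB97M-V/def2-TZVP//B3LYP-D3(BJ)/def2-SVP in the gas phase.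

What about the starting point of the count? A second zero on the board yields a barrier that comes to 58.2 kcal/mol in electronic energy above the minimum at the reactant end of the path at ωB97M-V/def2-TZVP//B3LYP-D3(BJ)/def2-SVP in the gas phase.

Where does the step lead? The path ends at a reaction energy of 45.6 kcal/mol in electronic energy between the minima at the two ends of the path at ωB97M-V/def2-TZVP//B3LYP-D3(BJ)/def2-SVP in the gas phase. We also note a reaction energy of 39.9 kcal/mol in electronic energy between the minima at the two ends of the path at B3LYP-D3(BJ)/def2-SVP in the gas phase. We close the count with a reaction energy of 49.5 kcal/mol in electronic energy between the separate, relaxed molecules of the two sides at ωB97M-V/def2-TZVP//B3LYP-D3(BJ)/def2-SVP in the gas phase. The blind forecast of 18.0 kcal/mol for the reaction energy in electronic energy between the separate, relaxed molecules of the two sides at ωB97M-V/def2-TZVP//B3LYP-D3(BJ)/def2-SVP in the gas phase was 31.5 kcal/mol too low.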